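The reactant `C[C:3]1=[C:7](c2ccc(F)cc2)[N:9](C)[C:8](=[O:4])[C:5]1=O` has a five-membered ring. C3 carries a methyl group, C7 carries a fluorophenyl group and N9 carries a methyl group. C8 and C5 are both ring carbonyl carbons, and they are bonded to each other. The step as drawn is `C[C:3]1=[C:7](c2ccc(F)cc2)[N:9](C)[C:8](=[O:4])[C:5]1=O>>C[C:3](/[C:7](c1ccc(F)cc1)=[N:9]/C)=[C:5]=O.[C-:8]#[O+:4]`.

As drawn, from left to right, this step is a loss of carbon monoxide from a pyrrole-2,3-dione to an imidoylketene.

Two ring bonds break, N9-C8 and C8-C5, and C8 leaves with O4 as carbon monoxide. In the open chain that stays behind, C5 is the ketene carbon on C3. N9-C7 rises to a double bond, C5-C3 rises to a double bond, and C3-C7 drops to a single bond.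

The forecaster reasoned that the two lost ring bonds would be repaid by the tighter carbon-oxygen bond of the leaving gas and by the new ketene and imine bonds. The forecaster expected that trade to be roughly balanced and to lean uphill in electronic energy. The forecaster pictured both ring bonds going in one motion, with the nitrogen-carbon bond ahead. It reasoned that the methyl on N9 would keep the nitrogen lone pair free to push the carbonyl out. It expected a climb within reach of heating.

How high is that climb? Anyone quoting a barrier has to pick what gets counted. The level is ωB97M-V/def2-TZVP//B3LYP-D3(BJ)/def2-SVP in the gas phase and the energies are given in electronic energy, unless something else is named; a barrier is counted from the reactant at its lowest located minimum. For the bare electronic energy, the calculation gives a barrier in electronic energy above the reactant at its lowest located minimum at ωB97M-V/def2-TZVP//B3LYP-D3(BJ)/def2-SVP in the gas phase that comes to 47.8 kcal/mol. The blind forecast of 36.0 kcal/mol for the barrier in electronic energy above the reactant at its lowest located minimum at ωB97M-V/def2-TZVP//B3LYP-D3(BJ)/def2-SVP in the gas phase came out 11.8 kcal/mol too low.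

Zero-point energy is the vibrational energy a molecule keeps even at absolute zero. With that term included, the saddle point shows a barrier in electronic energy with zero-point energy above the reactant at its lowest located minimum at ωB97M-V/def2-TZVP//B3LYP-D3(BJ)/def2-SVP in the gas phase that comes to 44.3 kcal/mol. Turning to enthalpy, one finds a barrier in enthalpy above the reactant at its lowest located minimum at ωB97M-V/def2-TZVP//B3LYP-D3(BJ)/def2-SVP in the gas phase that comes to 45.1 kcal/mol. In free energy, the harmonic treatment gives a barrier in free energy (harmonic, 1 atm) above the reactant at its lowest located minimum at ωB97M-V/def2-TZVP//B3LYP-D3(BJ)/def2-SVP in the gas phase that comes to 42.9 kcal/mol. Treating the low modes after Grimme, the free energy shows a barrier in free energy (low modes after Grimme, 1 atm) above the reactant at its lowest located minimum at ωB97M-V/def2-TZVP//B3LYP-D3(BJ)/def2-SVP in the gas phase that comes to 43.4 kcal/mol. Switching the standard state, the harmonic treatment shows a barrier in free energy (harmonic, 1 M) above the reactant at its lowest located minimum at ωB97M-V/def2-TZVP//B3LYP-D3(BJ)/def2-SVP in the gas phase that comes to 42.9 kcal/mol. The low-mode version at that standard state shows a barrier in free energy (low modes after Grimme, 1 M) above the reactant at its lowest located minimum at ωB97M-V/def2-TZVP//B3LYP-D3(BJ)/def2-SVP in the gas phase that comes to 43.4 kcal/mol.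

From where does the count start? Back in electronic energy, the minimum at the reactant end of the path serves as a starting point of its own, with a barrier in electronic energy above the minimum at the reactant end of the path at ωB97M-V/def2-TZVP//B3LYP-D3(BJ)/def2-SVP in the gas phase that comes to 47.8 kcal/mol.

Now for where the step leads. The path ends at a reaction energy of 32.6 kcal/mol in electronic energy between the minima at the two ends of the path at ωB97M-V/def2-TZVP//B3LYP-D3(BJ)/def2-SVP in the gas phase. The separated products come to a reaction energy of 32.3 kcal/mol in electronic energy between the separate, relaxed molecules of the two sides at ωB97M-V/def2-TZVP//B3LYP-D3(BJ)/def2-SVP in the gas phase. The method used for the geometries gives a reaction energy of 41.8 kcal/mol in electronic energy between the minima at the two ends of the path at B3LYP-D3(BJ)/def2-SVP in the gas phase. The blind forecast of 8.0 kcal/mol for the reaction energy in electronic energy between the separate, relaxed molecules of the two sides at ωB97M-V/def2-TZVP//B3LYP-D3(BJ)/def2-SVP in the gas phase came out 24.3 kcal/mol too low.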